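The five-membered ring of `C[C:4]1=[C:9](c2cccc(F)c2)[CH2:3][S:2](=O)(=O)[CH2:7]1` holds a sulfonyl group at S2, with a methylene on each side of it, C3 and C7. C3 is bonded to C9, which carries a phenyl ring with fluorine at a meta position. C7 is bonded to C4, which carries the methyl group. C4 and C9 share the one carbon-carbon double bond of the ring.

Which bonds have to change? The sulfur leaves with both its oxygens, as `O=[S:2]=O`: C3-S2 breaks and C7-S2 breaks. What stays behind is the open chain `[CH2:7]=[C:4](C)[C:9](=[CH2:3])c1cccc(F)c1`, in which C3-C9 rises to a double bond, C4-C7 rises to a double bond and C9-C4 drops to a single bond. As drawn, from left to right, this step is a cheletropic loss of sulfur dioxide from a 3-sulfolene to a diene.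

How high is the saddle point of this change? The saddle point and the minima on both sides were optimised at B3LYP-D3(BJ)/def2-SVP, and every other level is a single point on those geometries. Barriers are counted from the reactant at its lowest located minimum; unless something else is named they are given in electronic energy, in the gas phase, at B3LYP-D3(BJ)/def2-SVP. For this step the calculation finds a 20.6 kcal/mol barrier in electronic energy above the reactant at its lowest located minimum at B3LYP-D3(BJ)/def2-SVP in the gas phase.

What do the single points give for the same saddle point? The first of them yields a 25.2 kcal/mol barrier in electronic energy above the reactant at its lowest located minimum at B3LYP/6-31G(d)//B3LYP-D3(BJ)/def2-SVP in the gas phase. The second has a 24.2 kcal/mol barrier in electronic energy above the reactant at its lowest located minimum at B3LYP-D3(BJ)/6-31G(d)//B3LYP-D3(BJ)/def2-SVP in the gas phase. With the third comes a 31.2 kcal/mol barrier in electronic energy above the reactant at its lowest located minimum at M06-2X/6-31G(d)//B3LYP-D3(BJ)/def2-SVP in the gas phase. The fourth gives a 29.3 kcal/mol barrier in electronic energy above the reactant at its lowest located minimum at ωB97X-D/def2-SVP//B3LYP-D3(BJ)/def2-SVP in the gas phase.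

What separates the two sides of the reaction? On the geometries as they stand, the calculation has a reaction energy in electronic energy between the separate, relaxed molecules of the two sides at B3LYP-D3(BJ)/def2-SVP in the gas phase that comes to 10.3 kcal/mol. The single points follow in the same order, opening with a reaction energy in electronic energy between the separate, relaxed molecules of the two sides at B3LYP/6-31G(d)//B3LYP-D3(BJ)/def2-SVP in the gas phase that comes to 7.8 kcal/mol. The second of them yields a reaction energy in electronic energy between the separate, relaxed molecules of the two sides at B3LYP-D3(BJ)/6-31G(d)//B3LYP-D3(BJ)/def2-SVP in the gas phase that comes to 14.3 kcal/mol. The third has a reaction energy in electronic energy between the separate, relaxed molecules of the two sides at M06-2X/6-31G(d)//B3LYP-D3(BJ)/def2-SVP in the gas phase that comes to 17.6 kcal/mol. The fourth gives a reaction energy in electronic energy between the separate, relaxed molecules of the two sides at ωB97X-D/def2-SVP//B3LYP-D3(BJ)/def2-SVP in the gas phase that comes to 14.8 kcal/mol.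

How far does each barrier stand from the one at the level of the geometry? Taking the single points once more in that order, the answer for the first is plain: set against B3LYP-D3(BJ)/def2-SVP, B3LYP/6-31G(d)//B3LYP-D3(BJ)/def2-SVP raises the barrier, counted from the reactant at its lowest located minimum, by 4.6 kcal/mol, both in electronic energy in the gas phase. For the second, set against B3LYP-D3(BJ)/def2-SVP, B3LYP-D3(BJ)/6-31G(d)//B3LYP-D3(BJ)/def2-SVP raises the barrier, counted from the reactant at its lowest located minimum, by 3.6 kcal/mol, both in electronic energy in the gas phase. For the third, set against B3LYP-D3(BJ)/def2-SVP, M06-2X/6-31G(d)//B3LYP-D3(BJ)/def2-SVP raises the barrier, counted from the reactant at its lowest located minimum, by 10.7 kcal/mol, both in electronic energy in the gas phase. For the fourth, set against B3LYP-D3(BJ)/def2-SVP, ωB97X-D/def2-SVP//B3LYP-D3(BJ)/def2-SVP raises the barrier, counted from the reactant at its lowest located minimum, by 8.7 kcal/mol, both in electronic energy in the gas phase.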